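Question: for the addition of `C#[N+][O-]` to `CC1=CCCC1=O`, follow the changing bonds along the computed path and say where the transition state lies, in what order the two new bonds appear, and how high the barrier is.

Start with what the drawn structures show. The whole reaction is `[CH:1]#[N+:2][O-:6].C[C:8]1=[CH:4]CCC1=O>>C[C@@:8]12C(=O)CC[C@@H:4]1[CH:1]=[N:2][O:6]2`. In the three-atom partner, C1 carries a hydrogen and is triply bonded to N2, which bears a formal positive charge; O6, bonded to N2, bears the formal negative charge. In the other partner, a five-membered carbon ring holds a ketone and a double bond between C4 and C8. C8 carries a methyl group and sits directly next to the carbonyl carbon. C4 carries a hydrogen and is bonded to a ring methylene group. The two ends of the alkene are thus differently substituted.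

The product `C[C@:8]12[O:6][N:2]=[CH:1][C@H:4]1CCC2=O` tells which bonds must change. Two bonds form: C1-C4 forms, and O6-C8 forms. C1-N2 drops to a double bond, and C4-C8 drops to a single bond. A second five-membered ring is created, sharing the C4 and C8 edge with the carbocycle, so C8 becomes a carbon with four non-hydrogen neighbours. At the transition state the reacting atoms form a ring of five atoms.

Three questions are open. Where on the path does the transition state lie? Do the carbon-carbon and the carbon-oxygen bond appear together or one after the other? How high is the barrier?

Two conventions are needed for the walk along the path: bond orders are Wiberg bond orders in the IAO basis, and barriers are counted from the complex of the two partners; unless something else is named they are given in electronic energy, in the gas phase, at B3LYP-D3(BJ)/def2-SVP.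

Begin at the reactant end and look at the two gaps that have to close, from C1 to C4 and from O6 to C8. 2% into the stretch of the path in which the bonds change, the electronic energy at B3LYP-D3(BJ)/def2-SVP in the gas phase stands at 8.8 kcal/mol above the complex of the two partners; C1-C4 is 2.50 Å long (bond order 0.08), O6-C8 is 2.66 Å long (0.04).

The next thing to locate is the top of the energy profile. In the calculation, the transition state lies at 27% of the stretch of the path in which the bonds change, and judged by how far the bond changes have come, the transition state is early. The height of that top is a barrier in electronic energy above the complex of the two partners at B3LYP-D3(BJ)/def2-SVP in the gas phase that comes to 14.4 kcal/mol. A single-point energy on the same geometries yields a barrier in electronic energy above the complex of the two partners at ωB97M-V/def2-TZVP//B3LYP-D3(BJ)/def2-SVP in the gas phase that comes to 18.3 kcal/mol.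

Now move beyond the top toward the product and look again at the same two contacts, comparing the carbon-carbon distance with the carbon-oxygen distance and each bond order with the other. 74% into the stretch of the path in which the bonds change, the electronic energy at B3LYP-D3(BJ)/def2-SVP in the gas phase stands at 11.1 kcal/mol below the complex of the two partners; C1-C4 is 1.55 Å long (bond order 0.93), O6-C8 is 2.02 Å long (0.56).

That leaves the matter of sequence, and on this the computed bond orders are clear: along the path O6-C8 lags behind C1-C4.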